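Notes to self on the fragmentation of `[CH3:7][C@@:8]1([CH:2]=O)CO1` into `[CH2:7]=[C:8]1CO1` and `[CH2:2]=O`. On seeing the structures, the forecaster thought of a hydrogen shift squeezed into a very small cycle. The drawing says what has to happen. C8 is a carbon of the three-membered oxirane ring and carries both the methyl carbon C7 and the aldehyde carbon C2. H7 sits on C7 at the start and on C2 at the end. C7-H7 breaks, C2-H7 forms, C8-C2 breaks, and C7-C8 rises to a double bond. The reacting atoms H7, C7, C8 and C2 close a ring of four atoms at the transition state.

The forecaster reasoned that a four-centre hydrogen transfer would be poorly matched in its orbitals. It reasoned that the hydrogen would have to bridge two carbons lying only two bonds apart, and that this would force a tight geometry. The forecaster thought that no lone pair and no conjugated system would help. In the forecaster's view the aldehyde oxygen would offer nothing to a shift between carbons. The forecaster concluded that the barrier should be very high, on the scale of the strong bonds being broken with scant compensation.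

For the geometry, the forecaster pictured the migrating hydrogen roughly midway in the four-centre array, so that C2-H7 should be somewhat stretched against a normal bond from carbon to hydrogen. The forecaster argued that C8-C2 would have to be substantially broken before the hydrogen could reach C2, so that its length should be well beyond a single bond. The forecaster inferred that the transition state should lie late, since it judged the reaction to cost energy and the heavy-atom bond to be well along in breaking.

Now the computed geometry, starting with the hydrogen. The methyl bond begins with C7-H7 measuring 1.10 Å at the reactant end of the path. The optimised saddle point has C7-H7 measuring 1.78 Å at the transition state and C2-H7 measuring 1.24 Å. On the new bond to hydrogen: the forecast of 1.40 Å for C2-H7 was 0.16 Å too long. For reference, the finished formaldehyde has C2-H7 measuring 1.12 Å at the product end of the path.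

Next the carbon-carbon bond. It starts with C8-C2 measuring 1.50 Å at the reactant end of the path, and the saddle point shows C8-C2 measuring 1.68 Å at the transition state. The forecast of 2.15 Å for C8-C2 was 0.47 Å too long.

The vibration along the reaction coordinate has a single imaginary frequency of 1201i cm-1. Within that mode, C7-H7 makes up 67% of the stretching of the three forming and breaking bonds in the imaginary mode, while C8-C2 makes up 9% of the stretching of the three forming and breaking bonds in the imaginary mode.

How far has each bond come? A convention for my own later reading: by bond order is meant the Wiberg bond order in the IAO basis, by charge the IAO charge, at B3LYP-D3(BJ)/def2-SVP. In the calculation, C7-H7 has covered 80% of the way to its product bond order at the transition state, and C2-H7 has covered 72% of the way to its product bond order. For the heavy-atom bond, C8-C2 has covered 32% of the way to its product bond order. The bond that becomes the alkene carries a C7-C8 bond order of 1.18. As an overall figure, the three forming and breaking bonds have made 61% of their change in bond order on average. Regarding where the saddle point lies on the path, the blind forecast that the transition state would be late holds: this is a late transition state.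

Last, the energies. Convention again: unless something else is named, an energy here is an electronic energy at M06-2X/def2-TZVP on geometries from B3LYP-D3(BJ)/def2-SVP in the gas phase, and a barrier is counted from the minimum at the reactant end of the path. The two ends of the path are separated by a 39.0 kcal/mol reaction energy in electronic energy between the minima at the two ends of the path at M06-2X/def2-TZVP//B3LYP-D3(BJ)/def2-SVP in the gas phase. Across the three methods, the barrier in electronic energy above the minimum at the reactant end of the path in the gas phase, always with the saddle point and the minima on both sides as optimised at B3LYP-D3(BJ)/def2-SVP, comes to 92.0 kcal/mol at B3LYP-D3(BJ)/def2-SVP, 95.2 kcal/mol at ωB97M-V/def2-TZVP and 95.1 kcal/mol at M06-2X/def2-TZVP. As for the height of the climb, the blind forecast of 78.0 kcal/mol for the barrier in electronic energy above the minimum at the reactant end of the path at M06-2X/def2-TZVP//B3LYP-D3(BJ)/def2-SVP in the gas phase was 17.1 kcal/mol too low.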